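`O=N/[C:8](=[CH:9]/[NH2:6])[CH3:5]>>[H]/[N:6]=[CH:9]\[C:8](N=O)=[CH2:5].[H][H]`

As drawn, the reactant is a short carbon chain with a methyl group, a nitroso group on the middle carbon, and an amino group at the far end of a carbon-carbon double bond. Two bonds break, C5-H5 and N6-H6, and one new bond, H5-H6, forms. The products are dihydrogen and an imine that carries a terminal methylene group. The reacting atoms form a ring of six atoms at the transition state.

With dihydrogen split off from the chain, the product end of the path is one complex in which the product molecules lie side by side.

Reactant end of the path, transition state, product end: in that order, the named atoms' IAO charges, at B3LYP-D3(BJ)/def2-SVP, in e: H5 0.13, 0.01, 0.00; C5 -0.43, -0.25, -0.22; C8 0.00, 0.01, 0.03; C9 0.03, 0.03, 0.03; N6 -0.42, -0.42, -0.39; H6 0.27, 0.08, 0.00.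

H6 is one of the two hydrogens of the amino group, bonded to N6 in the reactant and to H5 in dihydrogen. In the calculation, the largest shift toward negative charge among the named atoms on the way to the transition state is H6's: 0.19 e.

C5 is the methyl carbon, joined to C8, the carbon that bears the nitroso group; in the product it is the methylene end. By the computed charges, among the named atoms C5 has become more positive by 0.18 e on the way to the transition state, more than any other.

Of the whole shift in charge on the named atoms the larger part lies before the transition state.

Again reactant end, transition state, product end of the path: the Wiberg orders (IAO basis, at B3LYP-D3(BJ)/def2-SVP) of the bonds that change: H5-H6 0.00, 0.57, 1.00; C5-H5 0.95, 0.36, 0.00; N6-H6 0.90, 0.29, 0.00; C5-C8 1.02, 1.39, 1.79; C8-C9 1.52, 1.32, 1.04; N6-C9 1.30, 1.56, 1.94.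

A synchronicity of 1 would mean that the bonds that form or break (H5-H6, C5-H5 and N6-H6) have all gone through the same share of their change in bond order at the transition state; it is 0.95, and the bonds that only change their order are not counted in it.

Reactant end of the path, transition state, product end: in that order, the sum of the Wiberg orders of the changing bonds that end at one atom: H6 (H5-H6 and N6-H6): 0.90, 0.86, 1.00, the transition state's neither the lowest nor the highest of the three by as much as 0.10; C5 (C5-H5 and C5-C8): 1.97, 1.75, 1.79, the transition state's neither the lowest nor the highest of the three by as much as 0.10.

For the departure of dihydrogen from the methyl and amino groups the calculation finds an 85.6 kcal/mol barrier in electronic energy above the minimum at the reactant end of the path at ωB97M-V/def2-TZVP//B3LYP-D3(BJ)/def2-SVP in the gas phase.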